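Read the groups on the reacting atoms straight off the drawing: `C/[N:9]=[N+:2](\C)[N-:6]C(=O)C(F)(F)F.N#C[C:8](C#N)=[CH2:7]>>C[N:9]1[N:2](C)[N:6](C(=O)C(F)(F)F)[C:8](C#N)(C#N)[CH2:7]1`. As drawn, from left to right, this step is a 1,3-dipolar cycloaddition of an azimine to an alkene. What do you find on the left side? The azimine `C/[N:9]=[N+:2](\C)[N-:6]C(=O)C(F)(F)F` is an open chain of three nitrogens, N9, N2 and N6. N9 carries a methyl group and is double-bonded to N2. N2, in the middle, carries a second methyl group and the formal positive charge. N6 carries the formal negative charge and a trifluoroacetyl group, which is a carbonyl carbon with a trifluoromethyl group on it. Now the partner: the alkene `[CH2:7]=[C:8](C#N)C#N` has two different ends. C7 is a methylene end with two hydrogens, and C8 carries two cyano groups. And the right side? You see one molecule, `C[N:9]1[CH2:7][C:8](C#N)(C#N)[N:6](C(=O)C(F)(F)F)[N:2]1C`, a five-membered ring of three nitrogens and two carbons, with no formal charge anywhere. Which bonds are new? Two bonds form: N9-C7 forms between one end of the nitrogen chain and the methylene end, and N6-C8 forms between the other end of the chain and the carbon with the cyano groups. Which bonds are gone? No bond breaks. N9-N2 drops to a single bond, and C7-C8 drops to a single bond. What sits at the two carbons in the ring? C8 now bears N6, C7 and both cyano groups, and C7 bears N9, C8 and its two hydrogens.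

A reaction energy is the difference between the separate, relaxed molecules of the two sides; the comparison is of electronic energies in the gas phase; the two levels differ in how the energy is computed, not in the structures: the geometries are those of B3LYP-D3(BJ)/def2-SVP. For this step the calculation gives a reaction energy of -34.8 kcal/mol at M06-2X/def2-TZVP and of -37.5 kcal/mol at ωB97M-V/def2-TZVP: the reaction energy shifts by -2.7 kcal/mol. Over 232 counted steps of this class, the same change of level shifts the reaction energy by -2.1 kcal/mol in the median, by -2.6 kcal/mol to -1.2 kcal/mol in eight of ten; this step is among those counted and lies under that span. For a further step of this class, take 2.1 kcal/mol off the value at M06-2X/def2-TZVP, and the result estimates that step's reaction energy at ωB97M-V/def2-TZVP, with a margin of 0.9 kcal/mol, as far as that span reaches from the median; the margin is on the shift between the two levels alone, not on how accurate either level is. For this step the rule yields -34.8 kcal/mol less 2.1 kcal/mol, that is -36.9 kcal/mol; the value computed at ωB97M-V/def2-TZVP is -37.5 kcal/mol; the two values lie 0.6 kcal/mol apart, inside the margin; since the margin is the span's longer side, a step beyond the end nearer the median can still lie inside it.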